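In `C[c:11]1[n:1][n:2][cH:8][n:3][n:4]1`, C11 carries a methyl group and C8 carries a hydrogen. C11 stands between N1 and N4, C8 stands between N2 and N3, and the two carbons lie opposite each other in the ring. In `[CH2:6]=[CH:9]C(=O)OC`, C9 carries the ester group and C6 is the methylene end of the double bond. The step drawn here, read from left to right, is a Diels-Alder reaction of an azine with an alkene. Two bonds form on the way to `COC(=O)[C@H:9]1[CH2:6][C@H:8]2[N:2]=[N:1][C@:11]1(C)[N:4]=[N:3]2`, C11-C9 and C8-C6. C9-C6 drops to a single bond. N1-N2 and N3-N4 rise to double bonds, and C11-N1, C11-N4, N2-C8 and N3-C8 drop to single bonds.

From these structures one would expect a mismatched pairing. The forecaster reasoned that the four ring nitrogens should leave the azine ring electron-poor and in want of an electron-rich partner. It reasoned that the ester group should make the alkene electron-poor as well, so that the barrier should be higher than for a simple or electron-rich alkene. The methyl group on C11 was expected to raise the accepting orbital of the ring slightly and to push the barrier up further. The forecaster expected a single transition state with both new bonds partly formed and no intermediate on the way. It reasoned that C8-C6 should run ahead of C11-C9. The forecaster thought the donating orbital of the alkene would be largest at the unsubstituted C6. C11-C9 would join the two substituted carbons, and that bond should trail. The forecaster judged that a reaction exothermic but not strongly so should place the transition state near the middle of the path, and that the geometric reorganisation of the ring should do the same.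

The path itself can now be followed from the reactant end. Barriers are counted from the complex of the two partners; unless something else is named they are given in electronic energy, in the gas phase, at B3LYP-D3(BJ)/def2-SVP. By bond order is meant the Wiberg bond order in the IAO basis, by charge the IAO charge. On the climb the two forming bonds are the ones to watch, and at 25% of the stretch of the path in which the bonds change the electronic energy at B3LYP-D3(BJ)/def2-SVP in the gas phase is 11.3 kcal/mol above the complex of the two partners, with C11-C9 at 2.51 Å (bond order 0.10), C8-C6 at 2.34 Å (0.15).

How high does the path go? In the calculation the climb comes out as a 17.1 kcal/mol barrier in electronic energy above the complex of the two partners at B3LYP-D3(BJ)/def2-SVP in the gas phase. Beside it stands a 19.1 kcal/mol barrier in electronic energy above the complex of the two partners at ωB97M-V/def2-TZVP//B3LYP-D3(BJ)/def2-SVP in the gas phase. On the height of the summit, the blind forecast of 21.0 kcal/mol for the barrier in electronic energy above the complex of the two partners at B3LYP-D3(BJ)/def2-SVP in the gas phase came out 3.9 kcal/mol too high.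

Where does the transition state lie? The transition state lies at 52% of the stretch of the path in which the bonds change. And what do the two forming bonds look like at the summit? At 52% of the stretch of the path in which the bonds change the electronic energy at B3LYP-D3(BJ)/def2-SVP in the gas phase is 17.1 kcal/mol above the complex of the two partners, with C11-C9 at 2.26 Å (bond order 0.31), C8-C6 at 2.02 Å (0.44). The blind forecast that the transition state would be central holds: judged by how far the bond changes have come, the transition state is central.

Do the two bonds change together or one after the other? C8-C6 is half changed at 54% of the stretch of the path in which the bonds change, and C11-C9 is half changed at 64% of that stretch. The blind forecast that C8-C6 would change before C11-C9 along the path has the numbers leaning for it: they put C8-C6 ahead, though not by enough on every measure for a firm call.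

The remaining question concerns the course of the bond changes as a whole. The forecast that the path would run in one stage holds: along the path the bonds change in one stage.

The same two bonds are worth reading once more on the far side of the summit. At 97% of the stretch of the path in which the bonds change the electronic energy at B3LYP-D3(BJ)/def2-SVP in the gas phase is 4.9 kcal/mol below the complex of the two partners, with C11-C9 at 1.77 Å (bond order 0.81), C8-C6 at 1.59 Å (0.91). At 97% of that stretch the path is not yet at its end: the energy there lies 6.4 kcal/mol above the minimum at the product end of the path. The calculation gives a reaction energy in electronic energy between the minima at the two ends of the path at B3LYP-D3(BJ)/def2-SVP in the gas phase that comes to -11.3 kcal/mol. For steps of this kind the more reliable ωB97M-V/def2-TZVP puts the reaction energy about 6 kcal/mol lower than B3LYP-D3(BJ)/def2-SVP does, which would make it about -17 kcal/mol for this step.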